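Bonds to settle in `CC[C@@H]1[C@@H](C=O)[C@H:1]2[CH:3]=[CH:5][C@@H:6]1[N:8]=[N:2]2>>CC[C@@H]1[C@@H](C=O)[CH:1]=[CH:3][CH:5]=[CH:6]1.[N:8]#[N:2]`: none has to be made between atoms that start apart, and two have to be broken, C6-N8 and N2-C1. The reactant is one molecule built on a six-membered carbon ring. Its ring atoms are C1, C3, C5, C6 and two unlabelled carbons, and C3-C5 is the one double bond among them. N8 and N2 are doubly bonded to each other, and this pair links C6 to C1 as a bridge of two nitrogens. C1 and C6 each carry one hydrogen. Now the neighbours: the unlabelled ring carbon joined to C6 bears an ethyl group, and the unlabelled ring carbon joined to C1 bears a formyl group. Two molecules come out of the step. N8 and N2 leave as dinitrogen, with N8-N2 rising to a triple bond. The other product is a cyclohexadiene: C1-C3 and C6-C5 rise to double bonds, C3-C5 drops to a single bond, and C1 and C6 each now bear a hydrogen and two carbons, with no nitrogen left on either.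

37 reactions that we have computed ourselves make up a card (a summary in numbers, counted over reactions of one class) of this reaction's class: each is, as drawn, a retro-Diels-Alder loss of dinitrogen from the bridged adduct of an azine and an alkene or allene; these reactions all start from the adduct of 3-methyl-1,2,4,5-tetrazine, pyridazine or a 1,2,4-triazine, and ethene, a monosubstituted alkene, an (E)-1,2-disubstituted alkene, a 1,1-disubstituted alkene or a cyclopropene; each holds 9 to 12 non-hydrogen atoms in all. Electronic energies throughout, at ωB97M-V/def2-TZVP//B3LYP-D3(BJ)/def2-SVP in the gas phase; barriers are measured from the minimum at the reactant end of the path. On the card the middle eight tenths of the barriers run from 8.8 kcal/mol to 11.4 kcal/mol, around a median of 10.0 kcal/mol. With each member left out in turn, the median of the others misses its barrier by 0.8 kcal/mol on the mean and comes within two kcal/mol for 92% of them. Without this reaction in the count the card's median, its estimate, is 10.0 kcal/mol. Calculated, this reaction's barrier is 10.0 kcal/mol. Held against the range that eight in ten of the card's barriers fill, this barrier lies inside it. The estimate meets the calculated barrier to the tenth; the card's mean error is 0.8 kcal/mol. For the two breaking bonds the card keeps two counts: one of the shorter and one of the longer in each reaction; at the saddle point, the shorter breaking bond (C6-N8 here) measures 1.79 Å to 1.82 Å in eight of ten of the card's reactions, 1.81 Å by the card's estimate and 1.80 Å in the calculation; the longer breaking bond (N2-C1 here) measures 1.81 Å to 1.84 Å in eight of ten of the card's reactions, 1.83 Å by the card's estimate and 1.84 Å in the calculation.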